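Let us begin with what stands on the board: `COC[CH2:7][OH:4].C1CC([N:8]=[CH2:1])C1>>COC[CH:7]=[O:4].C1CC([NH:8][CH3:1])C1`. On the left-hand molecule, C7 carries the oxygen O4 with H4 on it, the hydrogen H7 and a methoxymethyl group, so both hydrogens that matter sit on neighbouring atoms. On its partner, C1 is a methylene end, joined by a double bond to N8, and N8 bears a four-membered carbon ring. Reading across to the right, H7-C7 breaks and O4-H4 breaks. On the other molecule, H7-C1 forms and H4-N8 forms. C7-O4 rises to a double bond, and C1-N8 drops to a single bond. C1 ends as a methyl group on N8, which keeps its ring.

The step drawn here, read from left to right, is an uncatalysed transfer of two hydrogens from an alcohol to an imine.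

The saddle point and the minima on both sides are optimised at B3LYP-D3(BJ)/def2-SVP, and every other level here is a single point on those geometries. What we want to know is plain. How high is the barrier at the level of the geometry, and what is the energy balance of the step? What happens to those numbers when we change the basis set alone, and when we change functional and basis set at once?

For the numbers, energies are given in electronic energy at B3LYP-D3(BJ)/def2-SVP in the gas phase and a barrier is counted from the separated molecules, unless something else is named. The calculation gives a barrier of 18.8 kcal/mol in electronic energy above the separated molecules at B3LYP-D3(BJ)/def2-SVP in the gas phase. For the balance of the step we have a -5.1 kcal/mol reaction energy in electronic energy between the separate, relaxed molecules of the two sides at B3LYP-D3(BJ)/def2-SVP in the gas phase.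

Now we change the basis set alone. This single point gives a barrier of 21.2 kcal/mol in electronic energy above the separated molecules at B3LYP-D3(BJ)/6-31G(d)//B3LYP-D3(BJ)/def2-SVP in the gas phase. The balance of the step stands at a -5.6 kcal/mol reaction energy in electronic energy between the separate, relaxed molecules of the two sides at B3LYP-D3(BJ)/6-31G(d)//B3LYP-D3(BJ)/def2-SVP in the gas phase. In electronic energy in the gas phase, the change from B3LYP-D3(BJ)/def2-SVP to B3LYP-D3(BJ)/6-31G(d)//B3LYP-D3(BJ)/def2-SVP raises the barrier, counted from the separated molecules, by 2.4 kcal/mol.

The remaining level differs in functional and basis set at once. Here we find a barrier of 27.7 kcal/mol in electronic energy above the separated molecules at ωB97X-D/def2-TZVP//B3LYP-D3(BJ)/def2-SVP in the gas phase. Beside it on the board goes a -5.1 kcal/mol reaction energy in electronic energy between the separate, relaxed molecules of the two sides at ωB97X-D/def2-TZVP//B3LYP-D3(BJ)/def2-SVP in the gas phase. In electronic energy in the gas phase, the change from B3LYP-D3(BJ)/def2-SVP to ωB97X-D/def2-TZVP//B3LYP-D3(BJ)/def2-SVP raises the barrier, counted from the separated molecules, by 8.9 kcal/mol.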